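`C[C:2]#[N+:8][N-:7][C:9](c1ccc([N+](=O)[O-])cc1)=[O:3]`

Notes to self, reading the drawing first. A methyl group sits on C2 and is its one substituent. C2 is triply bonded to N8, which carries the formal plus charge and is singly bonded to N7, which carries the formal minus charge. N7 is bonded to the carbonyl carbon C9, whose double bond goes to O3. The other group on C9 is a benzene ring with a nitro group para to the point of attachment. So the reactant, `C[C:2]#[N+:8][N-:7][C:9](c1ccc([N+](=O)[O-])cc1)=[O:3]`, holds an open chain of five atoms, C2, N8, N7, C9, O3, with the methyl group on one end and the aryl group on the fourth atom.

One molecule goes in and one comes out, with no atom gained or lost and no hydrogen moved. The two ends of the chain join: C2-O3 forms, and that closes the ring. In the same step, C9-O3 drops to a single bond and N7-C9 rises to a double bond. C2-N8 is triple in the reactant and double in a Kekulé drawing of the product. No bond breaks.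

The product is `C[c:2]1[n:8][n:7][c:9](-c2ccc([N+](=O)[O-])cc2)[o:3]1`. Its new ring is five-membered, with two carbons, two adjacent nitrogens and one oxygen. The methyl group stays on C2, now a ring carbon between N8 and O3. The aryl group stays on C9, now a ring carbon between N7 and O3, with its nitro group still para. O3, the old carbonyl oxygen, is the ring oxygen. N7 and N8 carry no substituent, and the formal charges drawn on them in the reactant are gone.

This reaction's class has a card, which rests on 36 reactions of our own computing; each is, as drawn, a ring closure of an N-acyl nitrile imine to a 1,3,4-oxadiazole, and has a path that joins its two ends; all of them start from a nitrile imine with a carbon-bound group on the nitrile carbon and an acyl, methoxycarbonyl, dimethylcarbamoyl or (methylthio)carbonyl group on the end nitrogen; the card was counted without this reaction, of which the same holds. The level is ωB97M-V/def2-TZVP//B3LYP-D3(BJ)/def2-SVP in the gas phase, the energies are electronic, and a barrier counts from the minimum at the reactant end of the path. Eight of ten barriers of the card lie between 4.8 kcal/mol and 5.7 kcal/mol; the median, 5.1 kcal/mol, is the estimate for this reaction. The card's test on itself: each member is left out in turn and given the median of the others; the mean absolute error is 0.4 kcal/mol, and 100% of the estimates lie within two kcal/mol. For this reaction the calculation gives a barrier of 5.3 kcal/mol. This barrier lies inside the span in which eight of ten of the card's barriers lie. The estimate came out 0.2 kcal/mol too low, a miss about as large as the card's mean error of 0.4 kcal/mol. At the saddle point, for C2-O3 the card's middle eight tenths run from 2.28 Å to 2.31 Å; the median of all, 2.30 Å, is the estimate; the calculated length, 2.30 Å, lies 0.00 Å from it. By how far its bonds have changed, this is an early transition state.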